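`Cl[C:9]([CH:4]=[CH2:1])=[CH2:7].COC(=O)[C:5](CO)=[CH2:2]`

Every member of this series starts from the same diene, `Cl[C:9]([CH:4]=[CH2:1])=[CH2:7]`, in which a chlorine sits on the inner carbon C9 and a single hydrogen on the inner carbon C4, with C1 and C7 as the two methylene ends. The partner alkene has a methylene end, C2, and a carbon, C5, that bears the methyl ester group and the group that varies. The varied group therefore stands directly on a reacting atom. The end C1, next to C4, meets C5, and the end C7, next to the chlorine-bearing C9, meets C2. For the hydroxymethyl member the labelled reaction is `Cl[C:9]([CH:4]=[CH2:1])=[CH2:7].COC(=O)[C:5](CO)=[CH2:2]>>COC(=O)[C@@:5]1(CO)[CH2:1][CH:4]=[C:9](Cl)[CH2:7][CH2:2]1`. Two bonds form, C1-C5 and C7-C2, and the reacting atoms make up a ring of six atoms at the transition state. Each of C1-C4, C9-C7 and C5-C2 drops to a single bond, and C4-C9 rises to a double bond, all in the same step. The product, drawn for the hydroxymethyl member as `COC(=O)[C@@:5]1(CO)[CH2:1][CH:4]=[C:9](Cl)[CH2:7][CH2:2]1`, is a six-membered carbon ring with the chlorine on its double bond. In that ring C1 is a methylene group between C5 and C4, and C7 and C2 are neighbouring methylene groups.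

The members differ in the atom bonded to C5. In `[CH2:2]=[C:5](CO)C(=O)OC` that atom is the carbon of a hydroxymethyl group, and in `[CH2:2]=[C:5](SC)C(=O)OC` it is the sulfur of a methylthio group. The fluoro, bromo and chloro members, `[CH2:2]=[C:5](F)C(=O)OC`, `[CH2:2]=[C:5](Br)C(=O)OC` and `[CH2:2]=[C:5](Cl)C(=O)OC`, carry a halogen directly on C5.

From the drawn structures, the forecaster reasoned that the group on C5 would act on the barrier through the electron demand of the alkene and through its size. The forecaster reasoned that all three halogens would pull electrons through the sigma framework, and it reasoned that this pull would keep the alkene electron-poor and the barrier low. The forecaster judged that chlorine would give the lowest barrier because it would pair a decent inductive pull with modest lone-pair donation and modest size. Fluorine should pull harder and be the smallest group, but the forecaster reasoned that its lone pairs would push density into the alkene and partly undo that activation. The forecaster expected fluorine just above chlorine for that reason. Bromine should pull more weakly and be large at the reacting carbon, and the forecaster expected it to come after the other two halogens. The hydroxymethyl group was thought to act as a plain alkyl substituent that would withdraw nothing from the alkene. The forecaster expected that its size at C5 would put the barrier above those of all the halogen members. The methylthio group should be the worst case, since the lone pair on sulfur would donate strongly into the alkene and the large, floppy group would take up the most room.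

The calculation now takes over. Unless something else is named, an energy here is an electronic energy at ωB97M-V/def2-TZVP on geometries from B3LYP-D3(BJ)/def2-SVP in the gas phase, and a barrier is counted from the separated molecules. As to the sequence of the five members, the blind forecast that the barriers would rise in the order the chloro member, the fluoro member, the bromo member, the hydroxymethyl member and the methylthio member does not hold: in rising order of the barrier in electronic energy above the separated molecules at ωB97M-V/def2-TZVP//B3LYP-D3(BJ)/def2-SVP in the gas phase: the bromo member, 16.3 kcal/mol, and the chloro member, 16.9 kcal/mol, about the same; the hydroxymethyl member, 18.0 kcal/mol, and the fluoro member, 18.7 kcal/mol, about the same; the methylthio member, 20.0 kcal/mol. These five values give a range of 3.7 kcal/mol between the lowest and the highest value of the barrier in electronic energy above the separated molecules at ωB97M-V/def2-TZVP//B3LYP-D3(BJ)/def2-SVP in the gas phase in the series.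

What changes from member to member at the transition state? The charges on the two alkene carbons come next. The charges are IAO charges and the bond orders are of Wiberg's kind, in the IAO basis, at B3LYP-D3(BJ)/def2-SVP. At C2, the methylene end of the alkene, in rising order of the charge on C2 at the transition state: the fluoro member, -0.28 e; the methylthio member, -0.25 e, and the chloro member, -0.24 e, and the bromo member, -0.23 e, and the hydroxymethyl member, -0.23 e, about the same. For the carbon that bears the varied group, in rising order of the charge on C5 at the transition state: the methylthio member, -0.19 e; the bromo member, -0.14 e; the chloro member, -0.09 e, and the hydroxymethyl member, -0.08 e, about the same; the fluoro member, 0.22 e.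

Does the charge on C5 at the transition state go along with the barrier?

Among the five members, in four of the seven pairs that differ in both, the lower barrier in electronic energy above the separated molecules at ωB97M-V/def2-TZVP//B3LYP-D3(BJ)/def2-SVP in the gas phase goes with the more positive charge on C5 at the transition state, in the other three with the more negative: the two do not go one way together; in one further pair the barrier differs though that charge does not.

The next quantity is the progress of the two new bonds. The transition state is early in all five members. C1-C5 has made 22% of its change in bond order at the transition state of the hydroxymethyl member, and C7-C2 has made 46% of its change in bond order. Turning to sulfur on C5, C1-C5 has made 16% of its change in bond order at the transition state of the methylthio member, and C7-C2 has made 52% of its change in bond order. Among the halogens, C1-C5 has made 22% of its change in bond order at the transition state of the fluoro member, and C7-C2 has made 45% of its change in bond order. With bromine in that place, C1-C5 has made 19% of its change in bond order at the transition state of the bromo member, and C7-C2 has made 49% of its change in bond order. With chlorine there, C1-C5 has made 20% of its change in bond order at the transition state of the chloro member, and C7-C2 has made 49% of its change in bond order.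

The remaining quantity belongs to the whole reaction and to no single point on the path. In rising order of the reaction energy in electronic energy between the separate, relaxed molecules of the two sides at ωB97M-V/def2-TZVP//B3LYP-D3(BJ)/def2-SVP in the gas phase: the bromo member, -51.5 kcal/mol, and the chloro member, -50.7 kcal/mol, and the fluoro member, -50.5 kcal/mol, about the same; the hydroxymethyl member, -48.7 kcal/mol, and the methylthio member, -48.0 kcal/mol, about the same.

Does the reaction energy go along with the barrier here?

Among the five members, in every pair that differs in both, the lower barrier in electronic energy above the separated molecules at ωB97M-V/def2-TZVP//B3LYP-D3(BJ)/def2-SVP in the gas phase goes with the lower reaction energy between the separate, relaxed molecules of the two sides; in three further pairs the barrier differs though the reaction energy does not.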